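`CCC[C:6](=[C:1]=[O:10])[C:5](C)=[O:3].C1C[C:4](=[O:9])C1>>CCC[C:6]1=[C:5](C)[O:3][C:4]2(CCC2)[O:9][C:1]1=[O:10]`

`C[C:5](=[O:3])[C:6](c1ncco1)=[C:1]=[O:10].C1C[C:4](=[O:9])C1>>C[C:5]1=[C:6](c2ncco2)[C:1](=[O:10])[O:9][C:4]2(CCC2)[O:3]1`

Taken from left to right as drawn, the one reaction is a [4+2] cycloaddition of an alpha-oxoketene with a carbonyl compound to a 1,3-dioxin-4-one and so is the other.

One group is swapped: C6 carries a propyl chain in the propyl member and an oxazol-2-yl ring in the oxazol-2-yl member. The oxazol-2-yl ring is a five-membered ring of three carbons, one oxygen and one nitrogen, attached through the carbon between its oxygen and its nitrogen.

Two molecules stand on the left-hand side of each member. One is the alpha-oxoketene: C6 is double-bonded to C1, C1 is double-bonded to O10, and C6 also holds C5, the carbonyl carbon of an acetyl group whose oxygen is O3. The other is cyclobutanone, a ketone in a four-membered ring. Its carbonyl carbon is C4 and its carbonyl oxygen is O9.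

One molecule stands on the right-hand side of each member, and it has a new six-membered ring of four carbons and two oxygens. That ring runs through O3, C4, O9, C1, C6 and C5. C4 also remains a member of the former cyclobutanone ring.

Two bonds form, O3-C4 and C1-O9. O3-C5 drops to a single bond. C6-C1 drops to a single bond. C4-O9 drops to a single bond. C5-C6 rises to a double bond.

On both sides the swapped group stands directly on C6, one of the atoms whose bonds change. C1, an end of the new bond to O9, is bonded to C6, and C5 lies between C6 and O3, an end of the new bond to C4.

What is compared throughout is the electronic reaction energy at B3LYP-D3(BJ)/def2-SVP; reaction energies are ranked with their signs, the more negative being the lower, and not ranked at 1.0 kcal/mol or less apart; the four numbers rest on the structures optimised in the gas phase; a reaction energy is, for both members, the difference between the separate, relaxed molecules of the two sides, left-hand side subtracted from right-hand side.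

In the gas phase the reaction energy of the propyl member is -30.6 kcal/mol and that of the oxazol-2-yl member -30.8 kcal/mol; neither is named as the lower, since 0.2 kcal/mol is too close to call.

The propyl member's reaction energy in a conductor-like polarizable continuum model of acetonitrile amounts to -28.5 kcal/mol, the oxazol-2-yl member's to -29.7 kcal/mol: the oxazol-2-yl member is lower in reaction energy by 1.2 kcal/mol.

The difference, the oxazol-2-yl member's reaction energy less the propyl member's, is what a formal exchange would cost or give: the oxazol-2-yl member's reaction forwards together with the propyl member's backwards.

Between the gas phase and the conductor-like model of acetonitrile the shifts in reaction energy are +2.1 kcal/mol for the propyl member, +1.1 kcal/mol for the oxazol-2-yl member; the difference between the two changes by 1.0 kcal/mol, from -0.2 kcal/mol to -1.2 kcal/mol.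

For 824 pairs from 468 reactions of the class, 0.5 kcal/mol is the median size of a difference's change, 1.7 kcal/mol that of a reaction energy's shift; in eight pairs out of ten the change is 1.1 kcal/mol or less; of 551 pairs with a lower member in the gas phase, that member is still the lower in the conductor-like model of acetonitrile in 502, the other one in 1, and the call is too close in 48; this pair was itself counted.

Given a further pair from this class, carry the difference in the gas phase over unchanged; eight times out of ten the difference in the conductor-like model of acetonitrile lies within 1.1 kcal/mol of that; of the 551 ranked pairs the ranking survives in 502; for a single reaction energy the median shift is 1.7 kcal/mol, two times the difference's 0.5 kcal/mol or more; agreement between the two settings is counted; the accuracy of the continuum model is a separate matter.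

The rule, applied to this pair, misses by 1.0 kcal/mol, within the 1.1 kcal/mol allowed; no ranking can be given in the gas phase; in the conductor-like model of acetonitrile the oxazol-2-yl member is the lower.

How often such an estimate holds was counted on some computed cases of the class; for further cases it may hold less often.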